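Same two molecules at the start, two ways to join them. The alkyne is `CC(C)(C1CCC1)[C:5]#[CH:6]` and its partner is `C[S:1][OH:9]`. I read the alkyne. The triple bond runs between C5 and C6. C6 is the terminal carbon and keeps its own hydrogen. A quaternary carbon holds two methyl groups and a cyclobutyl ring. That carbon stands on C5. Now the partner. S1 holds a methyl group and O9, and O9 holds H9.

The fork is simple to state. H9 leaves O9 and lands on one alkyne carbon, and S1 lands on the other. Which carbon takes which atom is all that separates the paths. The first way is `CC(C)(C1CCC1)[C:5]#[CH:6].C[S:1][OH:9]>>CC(C)(C1CCC1)[C:5](=[CH2:6])[S@:1](C)=[O:9]`. Here C5-S1 forms, C6-H9 forms and O9-H9 breaks. C6 ends as a methylene end with two hydrogens, and S1 sits on C5 beside the quaternary carbon. The second way is `CC(C)(C1CCC1)[C:5]#[CH:6].C[S:1][OH:9]>>CC(C)(C1CCC1)/[CH:5]=[CH:6]/[S@:1](C)=[O:9]`. Here C6-S1 forms, C5-H9 forms and O9-H9 breaks. As drawn, S1 and the quaternary carbon stand on opposite sides of the new double bond. In both drawings, two bonds form and one breaks, and C5-C6 goes from a triple bond to a double bond. O9 ends doubly bonded to S1 on both sides.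

That leaves me three questions. How far has each bond come at each transition state? How high is each barrier? What separates the two product sides?

I take the sulfur at more substituted carbon path first, and I need a yardstick for bond change. The bond orders are of Wiberg's kind, in the IAO basis, at B3LYP-D3(BJ)/def2-SVP. How far have the two new bonds come on this path? C5-S1 has made 44% of its change in bond order at the transition state of the sulfur at more substituted carbon path, and C6-H9 has made 39% of its change in bond order. And the bond that breaks, set beside the new bond to H9? At the transition state of the sulfur at more substituted carbon path, O9-H9 and C6-H9 are about equally far along.

I move to the sulfur at less substituted carbon path and ask the same things. C6-S1 has made 45% of its change in bond order at the transition state of the sulfur at less substituted carbon path, and C5-H9 has made 39% of its change in bond order. Again I set the breaking bond beside the new bond to H9. At the transition state of the sulfur at less substituted carbon path, O9-H9 and C5-H9 are about equally far along.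

Now I need energies. Here the level is ωB97M-V/def2-TZVP//B3LYP-D3(BJ)/def2-SVP in the gas phase, energies are told in electronic energy and a barrier is measured from the separated molecules, save where something else is named. How high does each path reach? The barrier in electronic energy above the separated molecules at ωB97M-V/def2-TZVP//B3LYP-D3(BJ)/def2-SVP in the gas phase on the sulfur at less substituted carbon path, 15.5 kcal/mol, and that on the sulfur at more substituted carbon path, 14.6 kcal/mol, are about the same. I write the gap down as its own number. The barrier in electronic energy above the separated molecules at ωB97M-V/def2-TZVP//B3LYP-D3(BJ)/def2-SVP in the gas phase of the sulfur at more substituted carbon path and that of the sulfur at less substituted carbon path lie 0.9 kcal/mol apart, which counts as about the same. Can I name one path over the other? The sulfur at more substituted carbon path and the sulfur at less substituted carbon path lie too close to name a winner.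

I go back to the saddle points and look for a contrast. Where does each one stand along its path? The transition state is central in both paths. And the bond changes, set side by side? The two paths are about the same in the mean share of their change in bond order that the three forming and breaking bonds have made, the share of its change in bond order that O9-H9 has made and the synchronicity, all at the transition state.

The two product sides remain, and they are different molecules as drawn. One has a methylene end, the other has a hydrogen on each alkene carbon. What reaction energy does each one have? The reaction energy in electronic energy between the separate, relaxed molecules of the two sides at ωB97M-V/def2-TZVP//B3LYP-D3(BJ)/def2-SVP in the gas phase on the sulfur at more substituted carbon path, -26.9 kcal/mol, is higher than that on the sulfur at less substituted carbon path, -29.9 kcal/mol.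

One check remains, the barriers at the level of the geometries. The barrier in electronic energy above the separated molecules at B3LYP-D3(BJ)/def2-SVP in the gas phase on the sulfur at less substituted carbon path, 8.8 kcal/mol, and that on the sulfur at more substituted carbon path, 8.4 kcal/mol, are about the same.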